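`[H]/N=[C:5](/[C:1](C)=[N:9]/C)[N:6](N)N`

You have two amino groups on N6, a methyl group on C1 and a methyl group on N9 in this reaction: `[H]/N=[C:5](/[C:1](C)=[N:9]/C)[N:6](N)N>>C[N:9]([C:1](C)=[C:5]=N)[N:6](N)N`. In this step, as in every member of its class, a nitrogen-nitrogen bond forms, a carbon-nitrogen bond breaks, a carbon-carbon single bond becomes a double bond and a carbon-nitrogen double bond becomes a single bond; the members are steps that start from one molecule, all from a public data set and recomputed here. The class takes in which changing bonds share an atom and leaves out all else in a structure; in size the members go up to 9 non-hydrogen atoms.

What is the reactant? It is a molecule with no ring, in which N6, C5, C1 and N9 stand in a chain, in that sequence. C5 bears a further nitrogen, joined by a double bond and carrying one hydrogen, and it holds single bonds to N6 and C1. C1 and N9 share a double bond. N6 and N9 stand at the two ends of this chain, with no bond between them. Which bonds change? The N6-C5 bond breaks and the N6-N9 bond forms, and N6 with its two amino groups passes from carbon to nitrogen. The C5-C1 bond rises to a double bond, and the C1-N9 bond drops to a single bond. At the saddle point N6, C5, C1 and N9 form a ring of four atoms. What is new in the product? N9 now bears N6 beside its methyl group and C1, and C5 stands between two double bonds, one to C1 and one to its nitrogen.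

Barriers from the minimum at the reactant end of the path, in electronic energy, in the gas phase, on geometries optimised at B3LYP-D3(BJ)/def2-SVP. At B3LYP/def2-SVP this step's barrier is 73.3 kcal/mol, at B3LYP-D3(BJ)/def2-SVP 72.9 kcal/mol: a move by -0.4 kcal/mol. Among the 67 steps of its class computed alike the median move is -0.4 kcal/mol; between -1.0 kcal/mol and 0.0 kcal/mol lie eight of ten: this step lies inside that span. The class's median move is small, -0.4 kcal/mol, so it is the allowance that counts; take the barrier at B3LYP/def2-SVP of a next step computed alike and add the median of its class; the barrier at B3LYP-D3(BJ)/def2-SVP should lie within 0.6 kcal/mol of that: eight of ten or more of the counted steps lay inside. This step's own barriers, 73.3 kcal/mol at B3LYP/def2-SVP and 72.9 kcal/mol at B3LYP-D3(BJ)/def2-SVP, differ by 0.4 kcal/mol; once the median is added the distance is 0.0 kcal/mol (the sum: 72.9 kcal/mol): within the allowance. The 67 steps counted include this step.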